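Let us read what sits on the reacting atoms in `COC(=O)[N-:5]/[N+:2](C)=[N:1]/C.C1[CH:4]=[CH:6]1>>COC(=O)[N:5]1[N:2](C)[N:1](C)[C@H:4]2C[C@@H:6]12`. N1 carries a methyl group, N2 beside it carries a second methyl group, and N5 at the other end of the nitrogen chain carries the ester group through its carbonyl carbon. C4 and C6 each carry one hydrogen, and both are bonded to the same methylene group in a three-membered ring.

As drawn, from left to right, this step is a 1,3-dipolar cycloaddition of an azimine to an alkene.

Partner A is `C/[N:1]=[N+:2](\C)[N-:5]C(=O)OC`, which bears N1, N2 and N5, and partner B is `[CH:6]1=[CH:4]C1`, which bears C4 and C6. Two bonds form, N1-C4 and N5-C6, and they close a ring of five atoms onto the three-membered ring. The C4-C6 double bond drops to a single bond, and N1-N2 drops to a single bond as well.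

What should the two nitrogen ends do? From the structures one would expect them to differ. The forecaster reasoned that the charge on N5 would be spread into the ester carbonyl, so N5 should be the less nucleophilic end. It argued that N1 would keep its electron density in place and should be the more nucleophilic end. The forecaster expected N1-C4 to lead N5-C6 at the transition state, and it expected N1-C4 to be clearly the shorter distance. The forecaster reasoned that the two carbons of partner B should pyramidalize eagerly and that partner A should be a reactive dipole, and it guessed the barrier from those two points.

Now we go to the saddle point, the endo one. The optimised structure has lengths of 2.22 Å for N1-C4 and 2.26 Å for N5-C6 at the transition state. The forecast of 2.05 Å for N1-C4 came out 0.17 Å too short. For the other new bond, the forecast of 2.35 Å for N5-C6 came out 0.09 Å too long, which counts as a hit. The product then has N1-C4 measuring 1.44 Å at the product end of the path and N5-C6 measuring 1.45 Å.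

How far has each bond come? The charges are IAO charges and the bond orders are of Wiberg's kind, in the IAO basis, at B3LYP-D3(BJ)/def2-SVP. The bond order of N1-C4 at the transition state, 0.29, and that of N5-C6, 0.26, are about the same. The two forming bonds have made 26% of their change in bond order on average at the transition state. The blind forecast that N1-C4 would be further along than N5-C6 at the transition state does not hold: N1-C4 and N5-C6 are about equally far along at the transition state. The bonds of the two partners stand at an N1-N2 bond order of 1.38 at the transition state, a C4-C6 bond order of 1.59 and an N2-N5 bond order of 1.25. The saddle point is early.

What happens between the two ends of the path? The path runs in one stage. Along the path N1-C4 and N5-C6 change together. The saddle point has a single imaginary frequency of 306i cm-1, and of the stretching of the two forming bonds in the imaginary mode, N1-C4 makes up 49%.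

Which way do electrons go between the partners? The gap from the HOMO of partner A to the LUMO of partner B at B3LYP-D3(BJ)/def2-SVP, 6.3 eV, is larger than the gap from the HOMO of partner B to the LUMO of partner A at B3LYP-D3(BJ)/def2-SVP, 5.6 eV. The saddle point carries a net charge of -0.01 e on partner A at the transition state and a net charge of 0.01 e on partner B at the transition state.

Now we turn to the energies. The level is ωB97M-V/def2-TZVP//B3LYP-D3(BJ)/def2-SVP in the gas phase and the energies are given in electronic energy with zero-point energy, unless something else is named; a barrier is counted from the complex of the two partners. What does it cost to bend each partner into shape? The electronic distortion energy of partner A at B3LYP-D3(BJ)/def2-SVP in the gas phase, 7.2 kcal/mol, is larger than that of partner B, 4.7 kcal/mol. Against that cost stands an electronic interaction energy of -13.1 kcal/mol between the two distorted partners at the transition state at B3LYP-D3(BJ)/def2-SVP in the gas phase.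

How high is the climb? The calculation gives a barrier in electronic energy with zero-point energy above the complex of the two partners at ωB97M-V/def2-TZVP//B3LYP-D3(BJ)/def2-SVP in the gas phase that comes to 9.4 kcal/mol. The blind forecast of 9.0 kcal/mol for the barrier in electronic energy with zero-point energy above the complex of the two partners at ωB97M-V/def2-TZVP//B3LYP-D3(BJ)/def2-SVP in the gas phase came out 0.4 kcal/mol too low, which counts as a hit. And where does the step end? The path closes with a reaction energy in electronic energy with zero-point energy between the minima at the two ends of the path at ωB97M-V/def2-TZVP//B3LYP-D3(BJ)/def2-SVP in the gas phase that comes to -52.0 kcal/mol.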